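`C/[N:11]=[CH:7]/C.[H]/N=[CH:3]/[NH2:5]>>[H]/N=[CH:3]/[CH:7](C)[N:11](C)[NH2:5]` is the first reaction of this case, and `CC(=O)N(O)[C:1](C)=[O:10].[CH4:4]>>CC(=O)N(O)[C:1](C)([OH:10])[CH3:4]` is the second. Which barrier stands higher, the one for joining an imine to formamidine or the one for adding methane across a carbonyl group of a diacetylated hydroxylamine, and how does the gap between them compare in electronic energy and in free energy?

The first reaction starts from an imine. Drawn with its labels, the imine is `C/[N:11]=[CH:7]/C`. A double bond joins C7 to N11; C7 bears a methyl group and a hydrogen, and N11 bears a methyl group. Its partner is formamidine, `[H]/N=[CH:3]/[NH2:5]`. This molecule has one carbon, C3, which bears a hydrogen, a double bond to a nitrogen that carries hydrogen, and a single bond to the amino nitrogen N5.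

Reading the labels across the arrow, one sees the amino group leave C3 and reappear on N11. N5-C3 breaks. C7-C3 forms, and N11-N5 forms in the same step. C7-N11 drops to a single bond. The product is `[H]/N=[CH:3]/[CH:7](C)[N:11](C)[NH2:5]`. Two things are there at the end that were absent at the start: a carbon-carbon link between the former imine carbon and the former formamidine carbon, and a nitrogen-nitrogen link that makes a hydrazine unit. C7 now carries four different groups: its hydrogen, its methyl group, the C3 unit and N11. N11 carries its methyl group, C7 and N5. C3 keeps its hydrogen and its double bond to nitrogen, and that double bond is the one left in the product. At the transition state the reacting atoms C3, C7, N11 and N5 form a ring of four atoms.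

The second reaction starts from a nitrogen that bears a hydroxyl group and two acetyl groups. Drawn with its labels, this molecule is `CC(=O)N(O)[C:1](C)=[O:10]`. One acetyl group contains the reacting atoms, the carbonyl carbon C1 and the carbonyl oxygen O10. The other acetyl group and the hydroxyl group on nitrogen carry no labels, and the drawing leaves them unchanged. The partner is methane, `[CH4:4]`, in which C4 is labelled; one of its hydrogens is here called H4.

C4-H4 breaks. C1-C4 forms, and O10-H4 forms in the same step. C1-O10 drops to a single bond. The product is `CC(=O)N(O)[C:1](C)([OH:10])[CH3:4]`. O10 is now a hydroxyl oxygen, and C1 bears that hydroxyl group, two methyl groups and the nitrogen. The nitrogen still carries its own hydroxyl group and the untouched acetyl group. Here too the reacting atoms C1, C4, H4 and O10 form a ring of four atoms at the transition state.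

Laid side by side, the two drawings share a form. In each, two bonds form and one breaks. In each, a double bond between carbon and a heteroatom ends as a single bond, its carbon end takes up the carbon of the partner, and its heteroatom end takes up the other fragment of the bond that breaks. The drawings part in what those fragments are. The bond that breaks joins carbon to nitrogen in formamidine and carbon to hydrogen in methane. The double bond is a carbon-nitrogen bond in the imine and a carbon-oxygen bond in the acetyl group. The new bond at the heteroatom joins nitrogen to nitrogen in one product and oxygen to hydrogen in the other.

Where the bonds to hydrogen sit in the two drawings is the axis of this comparison: in the second reaction a hydrogen is among the atoms whose bonds form or break, in the first reaction none is; both start from two molecules and end as one; the two are paired because their electronic barriers lie within 5.0 kcal/mol, their heavy atoms within three, they share no molecule and are not of one class. Each drawing also ends with a carbon framework extended by one new carbon-carbon bond.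

Each barrier is counted from the separated molecules; all stand at ωB97M-V/def2-TZVP on geometries from B3LYP-D3(BJ)/def2-SVP in the gas phase. Temperature 298.15 K; zero-point and thermal terms from a frequency calculation at B3LYP-D3(BJ)/def2-SVP. The first reaction's barrier in kcal/mol: electronic energy 83.8; with zero-point energy 85.1; enthalpy 83.8; free energy (harmonic, 1 atm) 97.6; free energy (low modes after Grimme, 1 M) 95.8. The second reaction's barrier in kcal/mol: electronic energy 81.6; with zero-point energy 79.4; enthalpy 78.6; free energy (harmonic, 1 atm) 88.2; free energy (low modes after Grimme, 1 M) 86.8. Moving the standard state from 1 atm to 1 M lowers both free-energy barriers by 1.9 kcal/mol at 298.15 K (RT ln 24.46): in each reaction two molecules become one saddle point. Apart from the standard state, the last step moves the first reaction's barrier by +0.1 and the second's by +0.5 kcal/mol: the low modes' treatment after Grimme. In electronic energy the first reaction's barrier is the higher by 2.2 kcal/mol, in free energy (low modes after Grimme, 1 M) by 9.0 kcal/mol: the gap has grown by 6.8 kcal/mol. Zero-point energy gives +3.5, the step to enthalpy -0.5, the step to free energy +4.2 and the last step -0.4 kcal/mol to the first reaction's barrier less the second's; a plus raises the first reaction's barrier against the second's. No other step moves the gap as far as the step to free energy does; among pairs of this kind (a hydrogen at the changing bonds in one reaction alone; both from two molecules to one) chosen as this one is, computed alike, in which one step leads at all, it is that step in 42 of every 100. Going from enthalpy to free energy (harmonic, 1 atm) moves the first reaction's barrier by +13.8 and the second reaction's by +9.6 kcal/mol: the first reaction's step is the higher by 4.2 kcal/mol. The first reaction's step from enthalpy to free energy (harmonic, 1 atm), +13.8 kcal/mol, by its parts: +10.6 from translation, +5.3 from rotation, -2.1 kcal/mol from vibrations. The second reaction: translation +10.1, rotation +2.7, vibrations -3.2 kcal/mol: together the step of +9.6 kcal/mol from enthalpy to free energy (harmonic, 1 atm). The gap between the two steps comes from the motion of whole molecules (translation and rotation), 3.1 kcal/mol, and, the same way, from the vibrations, 1.1 kcal/mol; the larger of the two differences comes from the motion of whole molecules in 82 of 100 pairs of this kind in which this step leads. The zero-point step is the lower where a hydrogen is among the atoms whose bonds form or break, as in 67 of 100 pairs of this kind; here every pair of the kind is counted, whichever step leads, and only the two zero-point steps are compared.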